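`CC(=O)C[C@:8]1([Cl:9])[N:6]=[N:4]1`

In this case the reacting centre is C8, which bears the chlorine Cl9 and a methylene group, and that methylene leads on to a ketone carbonyl. The two remaining bonds of C8 go to N6 and N4, and these two nitrogens are joined to each other by a double bond. The reactant as drawn thus holds a three-membered ring of one carbon and two nitrogen atoms. The step is written as `CC(=O)C[C@:8]1([Cl:9])[N:6]=[N:4]1>>CC(=O)C[C:8][Cl:9].[N:6]#[N:4]`. The step drawn here, read from left to right, is a loss of dinitrogen from a diazirine to a carbene.

Two bonds break, C8-N6 and C8-N4. N6-N4 is drawn double on the left and triple on the right, where it stands alone as dinitrogen. C8 stays bonded to Cl9 and to the methylene carbon. How high is the saddle point between these two ends? Is that height a single number, or does it vary with the way the energy is obtained? And how do the two ends of the path compare?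

The barrier of one saddle point can be quoted as several different numbers, each correct on its own terms. What is examined here is bounded: one saddle point, the minima on both sides, one set of geometries and five levels. Throughout, energies are given in electronic energy at ωB97M-V/def2-TZVP//B3LYP-D3(BJ)/def2-SVP in the gas phase, unless something else is named, and a barrier is counted from the reactant at its lowest located minimum. For this step the calculation finds a 35.6 kcal/mol barrier in electronic energy above the reactant at its lowest located minimum at ωB97M-V/def2-TZVP//B3LYP-D3(BJ)/def2-SVP in the gas phase.

Now the level of theory, with the geometries held as they are. With the saddle point and the minima on both sides kept as optimised at B3LYP-D3(BJ)/def2-SVP, the barrier in electronic energy above the reactant at its lowest located minimum in the gas phase comes to 35.6 kcal/mol at B3LYP-D3(BJ)/def2-SVP, 33.1 kcal/mol at B3LYP/6-31G(d), 33.3 kcal/mol at B3LYP-D3(BJ)/6-31G(d), 41.5 kcal/mol at M06-2X/6-31G(d) and 35.6 kcal/mol at ωB97M-V/def2-TZVP. The shifts are counted against the level of the geometries themselves. First, set against B3LYP-D3(BJ)/def2-SVP, B3LYP/6-31G(d)//B3LYP-D3(BJ)/def2-SVP lowers the barrier, counted from the reactant at its lowest located minimum, by 2.5 kcal/mol, both in electronic energy in the gas phase. Next, set against B3LYP-D3(BJ)/def2-SVP, B3LYP-D3(BJ)/6-31G(d)//B3LYP-D3(BJ)/def2-SVP lowers the barrier, counted from the reactant at its lowest located minimum, by 2.3 kcal/mol, both in electronic energy in the gas phase. Third, set against B3LYP-D3(BJ)/def2-SVP, M06-2X/6-31G(d)//B3LYP-D3(BJ)/def2-SVP raises the barrier, counted from the reactant at its lowest located minimum, by 5.9 kcal/mol, both in electronic energy in the gas phase.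

Last comes the question of where the step leads. The step shows a reaction energy in electronic energy between the minima at the two ends of the path at B3LYP-D3(BJ)/def2-SVP in the gas phase that comes to 11.4 kcal/mol. The same two minima carry a reaction energy in electronic energy between the minima at the two ends of the path at ωB97M-V/def2-TZVP//B3LYP-D3(BJ)/def2-SVP in the gas phase that comes to 6.2 kcal/mol.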